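`C[C@H]1[C@H]([N+](=O)[O-])[C@@H:4]2[C:8](=O)[O:9][C@H:7]1[CH:6]=[CH:1]2>>O=[C:8]=[O:9].C[C@H]1[C@H]([N+](=O)[O-])[CH:4]=[CH:1][CH:6]=[CH:7]1`

`C[C@@H]1[C@@H](C)[C@H:7]2[CH:6]=[CH:1][C@@H:4]1[C:8](=O)[O:9]2>>O=[C:8]=[O:9].C[C@@H]1[C@@H](C)[CH:7]=[CH:6][CH:1]=[CH:4]1`

The pair shown is made of two reactions of a single class: each time, from left to right as drawn, a retro-Diels-Alder loss of carbon dioxide from the bicyclic adduct of a 2-pyrone and an alkene.

One group differs between the two structures: the nitro member has a nitro group on the ring carbon bonded to C4, and the methyl member has a methyl group on that same carbon. Left-hand side, both members: one bicyclic molecule, with C8 and O9 bridging C4 and C7 and a double bond between C1 and C6. Right-hand side, both members: two separate molecules, carbon dioxide and a ring of six carbons with two double bonds. Carbon dioxide is made up of C8, O9 and the carbonyl oxygen on C8. The bond changes carry the same labels in both members, so I only need to write them down once. C4-C8 breaks and C7-O9 breaks. C4-C1 rises to a double bond, C6-C7 rises to a double bond, O9-C8 rises to a double bond, and C1-C6 drops to a single bond. Note the position: the changed group is on neither atom of a breaking bond, but next to one, C4. On the right-hand side it stays on that ring carbon, now next to C4 as one end of the C4-C1 double bond. Between it and C7 stands one ring carbon, which bears the other methyl group in both members.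

Both reaction energies are defined alike: the difference between the separate, relaxed molecules of the two sides, with the left-hand side subtracted; reaction energies are ranked with their signs, the more negative being the lower, and not ranked at 1.0 kcal/mol or less apart; the same structures, those optimised at B3LYP-D3(BJ)/def2-SVP, are used at both levels; neither the kind of energy nor the medium changes: each number is an electronic reaction energy in the gas phase.

At M06-2X/def2-TZVP, -5.7 kcal/mol is computed as the reaction energy of the nitro member, -2.0 kcal/mol as that of the methyl member: a difference of 3.7 kcal/mol, and the nitro member lies lower.

Taken at ωB97M-V/def2-TZVP, the reaction energy is -3.8 kcal/mol in the nitro member's case and -0.6 kcal/mol in the methyl member's; the nitro member's reaction energy is the lower of the two, by 3.2 kcal/mol.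

The difference, the methyl member's reaction energy less the nitro member's, is itself a reaction energy: that of a formal exchange, the methyl member's reaction run forwards and the nitro member's run backwards.

The step from M06-2X/def2-TZVP to ωB97M-V/def2-TZVP changes the reaction energy of the nitro member by +1.9 kcal/mol and that of the methyl member by +1.4 kcal/mol; the difference was +3.7 kcal/mol and becomes +3.2 kcal/mol: a change of 0.5 kcal/mol.

From 117 reactions of this class 115 pairs were formed and counted: a pair's difference changes by a median of 0.2 kcal/mol, against 1.5 kcal/mol for a reaction energy alone, both as sizes; in eight pairs out of ten the change is 0.4 kcal/mol or less; ranking is possible at M06-2X/def2-TZVP for 62 pairs: at ωB97M-V/def2-TZVP the ranking comes out the same in 58, opposite in none, too close to call in 4; this pair was itself counted for the class.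

In the case of one more pair from this class, the difference at M06-2X/def2-TZVP is kept as the estimate at ωB97M-V/def2-TZVP, with 0.4 kcal/mol either way covering eight cases out of ten; the ranking is kept in 58 of 62 ranked pairs; a difference changes by 0.2 kcal/mol in the median, a reaction energy on its own shifts by 1.5 kcal/mol: at least twice as much; whether either level is right in itself, these counts do not say.

Held against that rule, this pair's difference changes by 0.5 kcal/mol, outside the rule's 0.4 kcal/mol; and the nitro member keeps the lower reaction energy from M06-2X/def2-TZVP to ωB97M-V/def2-TZVP.

How often such an estimate holds was counted on some computed cases of the class; for further cases it may hold less often.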